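Student: How high is the barrier for swapping the carboxyl carbon and the aminooxy oxygen in `CC(O)(CON)C(=O)O`, and what does the saddle point look like?

Tutor: Let us begin with what the forecaster could see. It had the two drawn structures, `C[C:4](O)([C:3](=O)O)[CH2:6][O:8]N` and `C[C:4](O)([O:8]N)[CH2:6][C:3](=O)O`, the list of bonds that change, and the level and medium of the calculation. It had no energy, no distance and no bond order. From the drawings anyone can read the following. In the reactant the carboxyl carbon C3 is bonded to C4, which also carries a methyl group and a hydroxyl group, and the oxygen O8 of the aminooxy group is bonded to the methylene carbon C6. In the product the two groups have changed places. So C6-C3 forms and C4-O8 forms, while C4-C3 breaks and C6-O8 breaks. The four reacting atoms make a ring of four atoms at the transition state.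

Now the reasoning from the structures alone. The forecaster reasoned that both migrating atoms would have to bridge the two backbone carbons in one small ring. It thought that the carboxyl carbon could not easily overlap with both carbons, and that the oxygen with its lone pairs would bridge more comfortably. It reasoned that neither the lone pairs nor the carbonyl group would reduce the cost by a great deal, so a demanding climb was expected for an uncatalysed double migration. The forecaster argued that reactant and product carry the same substituents merely swapped, so their energies should lie close. From this the forecaster inferred that the transition state would be central. It expected both distances from O8 to be stretched beyond a normal bond, and it expected the breaking C6-O8 to be the shorter of the two.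

Next comes the geometry from the calculation. The saddle point shows 2.10 Å for C6-C3 and 2.32 Å for C4-O8 and 2.33 Å for C4-C3 and 1.92 Å for C6-O8 at the transition state. A word on definitions: by bond order is meant the Wiberg bond order in the IAO basis, by charge the IAO charge, at B3LYP-D3(BJ)/def2-SVP on the data set's geometries. On the two bonds that break: C4-C3 has made 83% of its change in bond order at the transition state, and C6-O8 has made 64% of its change in bond order. On the two that form: C6-C3 has made 34% of its change in bond order, and C4-O8 has made 12% of its change in bond order. As an average, the four forming and breaking bonds have made 48% of their change in bond order on average.

Then the energies, with their convention: unless something else is named, an energy here is an electronic energy at B3LYP-D3/TZVP in the gas phase, and a barrier is counted from the reactant as the data set optimised it on its own. The energies are the RGD1 data set's own, at B3LYP-D3/TZVP; the set assigned the saddle point to this reaction with a trained classifier and reports no path followed from it at a DFT level; bond orders and charges are ours, at B3LYP-D3(BJ)/def2-SVP on the data set's geometries. The calculation gives a 78.6 kcal/mol barrier in electronic energy at B3LYP-D3/TZVP in the gas phase (above the reactant as the data set optimised it on its own). For the two sides it gives a reaction energy of -13.1 kcal/mol in electronic energy at B3LYP-D3/TZVP in the gas phase (between the molecules of the two sides, each as the data set optimised it on its own). At this level the product lies further below the reactant than the forecaster's guess of close energies suggested. The way back has a reverse barrier of 91.7 kcal/mol in electronic energy at B3LYP-D3/TZVP in the gas phase (above the product as the data set optimised it on its own).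

Now the verdicts, item by item. On the height of the climb: the blind forecast of 55.0 kcal/mol for the barrier in electronic energy at B3LYP-D3/TZVP in the gas phase (above the reactant as the data set optimised it on its own) lies 23.6 kcal/mol under the calculated value. On the forming bond to oxygen: the blind forecast of 2.00 Å for C4-O8 at the transition state is 0.32 Å shorter than the calculated value. On the breaking bond to oxygen: the forecast of 1.95 Å for C6-O8 is 0.03 Å longer than the calculated value and counts as a hit. On the position of the saddle point: the blind forecast that the transition state would be central holds: this is a central transition state.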